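The forecaster thought at once of a ring expansion when it saw `C=[C:5]=[C:6](C)[C@@:4]1(O)O[CH2:7]1` beside `C=[C:5]1[C:6](C)=[C:4](O)O[CH2:7]1`. What can be read off the drawings before any reasoning is borrowed? In the reactant C7 is a methylene carbon in a three-membered ring with C4 and an oxygen atom. C4 also carries a hydroxyl group and is bonded to C6. C6 bears a methyl group and is doubly bonded to C5, the middle carbon of the allene. In the product the ring has five members. C7-C4 breaks and C7-C5 forms. C6-C5 drops to a single bond and C4-C6 rises to a double bond. The reacting atoms C4, C6, C5 and C7 make a ring of four atoms at the transition state.

What did the forecaster make of this? The forecaster reasoned that the opening of the small ring and the change of the allene into a conjugated system should release a great deal of energy. It reasoned that the two oxygen substituents on C4 would support electron deficiency there, and that the allene would spread whatever character grew on C6 and C5. The forecaster expected a transition state with the old bond well stretched and the new bond only partly made. It reasoned that so much energy released should keep the transition state from being late. It thought that the old bond would have to be largely cleaved before C7 could bond to C5, so it guessed a central transition state. The forecaster expected the barrier to be well under that of an unassisted carbon shift in a small ring, because of the help from oxygen and allene.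

How long are the two bonds at the saddle point? The calculation gives lengths of 1.91 Å for C7-C4 and 2.36 Å for C7-C5 at the transition state. How much bonding is left in each? That needs a definition: charges are IAO charges and bond orders are Wiberg bond orders in the IAO basis, at B3LYP-D3(BJ)/def2-SVP on the data set's geometries. With it the calculation gives a bond order of 0.46 for C7-C4 at the transition state and a bond order of 0.29 for C7-C5. As shares of the whole change: C7-C4 has made 51% of its change in bond order, and C7-C5 has made 28% of its change in bond order. For the pair as one figure, on average the two forming and breaking bonds stand at 40% of their change in bond order. What of the two bonds that only change their order? The calculation gives a bond order of 1.64 for C6-C5 and a bond order of 1.16 for C4-C6. Where does the charge sit? The calculation puts 0.42 e on C4 and -0.20 e on C7.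

How high is the saddle point? Before any energy the convention has to be known: unless something else is named, an energy here is an electronic energy at B3LYP-D3/TZVP in the gas phase, and a barrier is counted from the reactant as the data set optimised it on its own. Bond orders and charges are ours, at B3LYP-D3(BJ)/def2-SVP on the geometries of the RGD1 data set; the energies are that set's own, at B3LYP-D3/TZVP; the set assigned the saddle point to this reaction with a trained classifier, and it reports no path followed from it at a DFT level. The data set lists this step in the opposite direction: the side told here as the reactant is the one that it lists as the product, and the barrier told here is counted from the data set's own energies of the saddle point and of that side. The calculation gives a barrier of 46.9 kcal/mol in electronic energy at B3LYP-D3/TZVP in the gas phase (above the reactant as the data set optimised it on its own). For the two sides it gives a reaction energy in electronic energy at B3LYP-D3/TZVP in the gas phase (between the molecules of the two sides, each as the data set optimised it on its own) that comes to -40.9 kcal/mol. For the way back it gives a reverse barrier in electronic energy at B3LYP-D3/TZVP in the gas phase (above the product as the data set optimised it on its own) that comes to 87.8 kcal/mol.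

Now the verdicts, item by item. On the breaking bond: the blind forecast of 2.15 Å for C7-C4 at the transition state is 0.24 Å longer than the calculated value. On the forming bond: the forecast of 2.25 Å for C7-C5 is 0.11 Å shorter than the calculated value and counts as a hit. On the position of the transition state: the blind forecast that the transition state would be central does not hold: this is an early transition state. On the barrier: the blind forecast of 32.0 kcal/mol for the barrier in electronic energy at B3LYP-D3/TZVP in the gas phase (above the reactant as the data set optimised it on its own) lies 14.9 kcal/mol under the calculated value.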